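`COC(=O)[CH2:6][C:8](C)(C)[S@:4](C)=[O:2]`

Which bonds change in this step, and what sits at the atoms that react?

Start with the molecule on the left, where C6 carries the ester group and C8 carries two methyl groups and the sulfinyl sulfur S4: `COC(=O)[CH2:6][C:8](C)(C)[S@:4](C)=[O:2]>>COC(=O)[CH:6]=[C:8](C)C.C[S:4][OH:2]`. The step drawn here, read from left to right, is a sulfoxide syn elimination.

The reactant is a sulfoxide and a methyl ester in one molecule. Its chain runs from the ester carbonyl carbon through C6 to C8, and S4 bears a methyl group and the oxygen O2 as well as C8. C6 carries two hydrogens, and the one named H6 is the one that reacts. H6 passes from C6 to O2: H6-C6 breaks and H6-O2 forms. C8-S4 breaks in the same step, and C6-C8 rises to a double bond. Two products stand on the right. `COC(=O)C=C(C)C` is the unsaturated ester that carries the new double bond. `C[S:4][OH:2]` is methanesulfenic acid, with the hydroxyl group on S4. The sulfur-oxygen bond, drawn double in the reactant, is drawn single in this product.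

Every barrier here is an electronic energy at B3LYP-D3(BJ)/def2-SVP; the structures are the gas-phase ones throughout, and a solvent model is laid on them in single-point calculations; as its zero a barrier has the reactant at its lowest located minimum. This step has a barrier of 15.9 kcal/mol in the gas phase and one of 19.0 kcal/mol in a conductor-like polarizable continuum model of acetonitrile; that makes a shift of +3.1 kcal/mol. Across the 127 steps counted in this class, the median shift of the barrier is +2.0 kcal/mol; eight of ten lie between +0.8 kcal/mol and +3.0 kcal/mol; this step belongs to those counted and lies above that span. For a further step that belongs to this class, its barrier in the gas phase plus 2.0 kcal/mol stands for the one in the conductor-like model of acetonitrile, plus or minus 1.2 kcal/mol (so far does the span reach from its median); the margin takes up the spread of the shift: how near a continuum model comes to a real solvent is another matter; the margin of this class is larger than half of its median shift (1.2 kcal/mol against 2.0 kcal/mol): in eight of ten counted steps the barrier shifts the same way, by +0.8 kcal/mol at one end and +3.0 kcal/mol at the other, so the class gives the direction and not the size. With this step's own numbers the rule reads 15.9 kcal/mol plus 2.0 kcal/mol, or 17.9 kcal/mol, beside 19.0 kcal/mol computed in the conductor-like model of acetonitrile, a distance of 1.1 kcal/mol, inside the margin; without the 2.0 kcal/mol of the rule the gap is 3.1 kcal/mol; the margin goes by the span's longer side, so a step past the end that lies nearer the median may still be inside it. With the geometries unchanged, a better level, ωB97M-V/def2-TZVP, gives this step a gas-phase barrier of 25.7 kcal/mol.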